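How much does the barrier of this step depend on the level of theory?

Let us begin with the drawing, and take it slowly: `FC(F)[C:1]#[N+:3][S-:2].N#CC/[N:4]=[CH:8]/c1ccccc1>>N#CC[N:4]1[S:2][N:3]=[C:1](C(F)F)[C@@H:8]1c1ccccc1`. In the first molecule, C1 carries a difluoromethyl group and is triply bonded to N3, and N3 bears S2. The formal charges are plus on N3 and minus on S2. In the second molecule, C8 carries a phenyl ring and one hydrogen and is doubly bonded to N4, and N4 carries a cyanomethyl group. Two bonds form, C1-C8 and S2-N4. C8-N4 drops to a single bond, and C1-N3 is drawn double in the product. The product `N#CCN1SN=C(C(F)F)[C@@H]1c1ccccc1` contains a five-membered ring.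

As drawn, from left to right, this step is a 1,3-dipolar cycloaddition of a nitrile sulfide to an imine. This way round is computed here as a rival to the other one; whether partners of these two kinds take it in an experiment is not said here.

Now to your question. The saddle point and the minima on both sides were optimised at B3LYP-D3(BJ)/def2-SVP, and every other level is a single point on those geometries. So there are three things to ask. How high is the barrier at the level of the geometries? What does each of the other levels give? And how far does each of those values lie from the first?

The level is B3LYP-D3(BJ)/def2-SVP in the gas phase and the energies are given in electronic energy, unless something else is named; a barrier is counted from the separated molecules. The level of the geometries comes first, with a barrier of 3.8 kcal/mol in electronic energy above the separated molecules at B3LYP-D3(BJ)/def2-SVP in the gas phase. Taking the same functional name without its dispersion term, the calculation arrives at a barrier of 16.3 kcal/mol in electronic energy above the separated molecules at B3LYP/def2-SVP//B3LYP-D3(BJ)/def2-SVP in the gas phase. Next on the list stands a barrier of 8.1 kcal/mol in electronic energy above the separated molecules at M06-2X/6-31G(d)//B3LYP-D3(BJ)/def2-SVP in the gas phase. The third single point yields a barrier of 9.3 kcal/mol in electronic energy above the separated molecules at ωB97M-V/def2-TZVP//B3LYP-D3(BJ)/def2-SVP in the gas phase. The list closes with a barrier of 10.8 kcal/mol in electronic energy above the separated molecules at ωB97X-D/6-311+G(d,p)//B3LYP-D3(BJ)/def2-SVP in the gas phase.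

The whole step has an energy of its own, and we can walk through the levels in the same order. We start from a -31.1 kcal/mol reaction energy in electronic energy between the separate, relaxed molecules of the two sides at B3LYP-D3(BJ)/def2-SVP in the gas phase. Then comes a -19.1 kcal/mol reaction energy in electronic energy between the separate, relaxed molecules of the two sides at B3LYP/def2-SVP//B3LYP-D3(BJ)/def2-SVP in the gas phase. After it stands a -36.3 kcal/mol reaction energy in electronic energy between the separate, relaxed molecules of the two sides at M06-2X/6-31G(d)//B3LYP-D3(BJ)/def2-SVP in the gas phase. The third single point brings a -40.1 kcal/mol reaction energy in electronic energy between the separate, relaxed molecules of the two sides at ωB97M-V/def2-TZVP//B3LYP-D3(BJ)/def2-SVP in the gas phase. The list ends with a -34.7 kcal/mol reaction energy in electronic energy between the separate, relaxed molecules of the two sides at ωB97X-D/6-311+G(d,p)//B3LYP-D3(BJ)/def2-SVP in the gas phase.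

That leaves your real question: how far does each barrier lie from the value at the level of the geometries? Keep the same order and take one comparison at a time. Set against B3LYP-D3(BJ)/def2-SVP, B3LYP/def2-SVP//B3LYP-D3(BJ)/def2-SVP raises the barrier, counted from the separated molecules, by 12.5 kcal/mol, both in electronic energy in the gas phase. Next, set against B3LYP-D3(BJ)/def2-SVP, M06-2X/6-31G(d)//B3LYP-D3(BJ)/def2-SVP raises the barrier, counted from the separated molecules, by 4.3 kcal/mol, both in electronic energy in the gas phase. In the third case, set against B3LYP-D3(BJ)/def2-SVP, ωB97M-V/def2-TZVP//B3LYP-D3(BJ)/def2-SVP raises the barrier, counted from the separated molecules, by 5.5 kcal/mol, both in electronic energy in the gas phase. For the final level on the list, set against B3LYP-D3(BJ)/def2-SVP, ωB97X-D/6-311+G(d,p)//B3LYP-D3(BJ)/def2-SVP raises the barrier, counted from the separated molecules, by 7.0 kcal/mol, both in electronic energy in the gas phase.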